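`O=[C:2]([N:7]=[N+:3]=[N-:1])[c:4]1ccccc1F>>[N:1]#[N:3].O=[C:2]=[N:7][c:4]1ccccc1F`

`N#Cc1cc[c:4]([C:2](=O)[N:7]=[N+:3]=[N-:1])cc1>>N#Cc1cc[c:4]([N:7]=[C:2]=O)cc1.[N:3]#[N:1]`

The pair shown is made of two reactions of a single class: from left to right as drawn, a Curtius rearrangement each time.

Same core in the 2-fluorophenyl member and the 4-cyanophenyl member: a benzene ring whose C4 carries a carbonyl carbon, C2, and on C2 sits an azide chain running N7, N3, N1. The labels stand for the same atoms in each member. Left-hand side, each time: one molecule, the acyl azide. Right-hand side: two molecules, an aryl isocyanate and dinitrogen. The dinitrogen is N3 and N1 as a molecule of their own, with N3-N1 drawn triple where the left-hand side draws it double. In the isocyanate, N7 sits between C4 and C2.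

New on the right-hand side: the C4-N7 bond, which forms. C4-C2 and N7-N3 break. C2-N7 rises to a double bond.

What differs is the aryl group, on C2 on the left-hand side and on N7 on the right-hand side. Its ring carbon is C4, an atom whose bonds change. The 2-fluorophenyl member has its fluorine on the ring carbon next to C4. The 4-cyanophenyl member has its cyano group on the ring carbon opposite C4, three ring bonds from it. Each keeps that place on both sides.

The reaction energies compared are electronic ones, from the single level B3LYP-D3(BJ)/def2-SVP; lower means further towards the negative; at 1.0 kcal/mol or less apart, two reaction energies are too close to call; the four numbers rest on the structures optimised in the gas phase; right-hand side less left-hand side, taken between the separate, relaxed molecules of the two sides: that is either member's reaction energy.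

Taken in the gas phase, the reaction energy is -47.4 kcal/mol in the 2-fluorophenyl member's case and -45.1 kcal/mol in the 4-cyanophenyl member's; the difference comes to 2.3 kcal/mol, and the lower value belongs to the 2-fluorophenyl member.

In a conductor-like polarizable continuum model of toluene the reaction energy of the 2-fluorophenyl member is -46.6 kcal/mol and that of the 4-cyanophenyl member -45.0 kcal/mol; the difference comes to 1.6 kcal/mol, and the lower value belongs to the 2-fluorophenyl member.

Run the 4-cyanophenyl member's reaction forwards and the 2-fluorophenyl member's backwards, on paper: the energy of that exchange is the 4-cyanophenyl member's reaction energy less the 2-fluorophenyl member's.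

The 2-fluorophenyl member's reaction energy shifts by +0.8 kcal/mol between the gas phase and the conductor-like model of toluene; the 4-cyanophenyl member's shifts by +0.1 kcal/mol; the difference between the two changes by 0.7 kcal/mol, from +2.3 kcal/mol to +1.6 kcal/mol.

For 297 pairs from 203 reactions of the class, the median sizes are 0.3 kcal/mol for the shift of a reaction energy and 0.2 kcal/mol for the change of a difference; in eight pairs out of ten the change stays at 0.5 kcal/mol or less; a lower member can be named in the gas phase in 148 pairs: in the conductor-like model of toluene the same member is lower in 139, the other in none, and the call is too close in 9; that count includes this pair.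

In the case of one more pair from this class, the difference in the gas phase serves as the estimate in the conductor-like model of toluene, to within 0.5 kcal/mol eight times out of ten; the lower member stays the lower in 139 of 148 pairs that can be ranked; single reaction energies are shifted more, but less than twice as much: 0.3 kcal/mol against 0.2 kcal/mol in the median; whether the continuum model is right in itself, these counts do not say.

In this pair the difference changes by 0.7 kcal/mol, outside the rule's 0.5 kcal/mol; in the gas phase as in the conductor-like model of toluene, the lower reaction energy belongs to the 2-fluorophenyl member.

How often such an estimate holds was counted on some computed cases of the class; for further cases it may hold less often.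

B3LYP-D3(BJ)/def2-SVP puts the gas-phase reaction energies too high: on the same geometries ωB97M-V/def2-TZVP gives -56.7 kcal/mol for the 2-fluorophenyl member and -54.0 kcal/mol for the 4-cyanophenyl member.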